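What can be read off before any energy is known? Start with the reaction as drawn for the first member: `CC(C)(C)[C:6]([CH:4]=[CH2:5])=[CH2:3].C[C:7]#[C:2]C#N>>CC(C)(C)[C:6]1=[CH:4][CH2:5][C:7](C)=[C:2](C#N)[CH2:3]1`. The diene `[CH2:5]=[CH:4][C:6](=[CH2:3])C(C)(C)C` carries a tert-butyl group on C6, and the alkyne `C[C:7]#[C:2]C#N` carries a cyano group on C2 and a methyl group on C7. In the second member the diene is `[CH2:5]=[CH:4][C:6](=[CH2:3])C(F)(F)F`, with a trifluoromethyl group on the same carbon, and the alkyne stays as it was. C5-C7 forms and C3-C2 forms, and a ring of six carbons closes in the product `C[C:7]1=[C:2](C#N)[CH2:3][C:6](C(C)(C)C)=[CH:4][CH2:5]1`. C6 takes part in neither new bond. It is bonded to C3, one end of the diene, and to C4. C5 stands at the other end, beyond C4.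

What could be guessed from this alone? The forecaster reasoned that the cyano-bearing alkyne would take electrons from the diene. It thought the tert-butyl group would push electron density toward C3 and C5. The forecaster argued that the trifluoromethyl group would pull electrons away from the diene. It expected a weaker orbital interaction between two electron-poor partners. It expected the tert-butyl member to have the lower barrier and guessed a size for the gap.

The barriers come next, and unless something else is named, barriers are counted from the separated molecules and given in electronic energy, in the gas phase, at ωB97M-V/def2-TZVP//B3LYP-D3(BJ)/def2-SVP. On the direction of the effect: the blind forecast that the tert-butyl member would have the lower barrier holds: the barrier in electronic energy above the separated molecules at ωB97M-V/def2-TZVP//B3LYP-D3(BJ)/def2-SVP in the gas phase for the tert-butyl member, 19.7 kcal/mol, is lower than that for the trifluoromethyl member, 21.7 kcal/mol. In the calculation, the barrier in electronic energy above the separated molecules at ωB97M-V/def2-TZVP//B3LYP-D3(BJ)/def2-SVP in the gas phase of the trifluoromethyl member lies 2.0 kcal/mol above that of the tert-butyl member. The blind forecast of 4.0 kcal/mol for the gap by which the tert-butyl member would lie below the other, both barriers taken in electronic energy above the separated molecules at ωB97M-V/def2-TZVP//B3LYP-D3(BJ)/def2-SVP in the gas phase, came out 2.0 kcal/mol too large, which counts as a hit.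

A difference between two barriers leaves open what has happened at the saddle points. What must be known there? How far the two forming bonds have come, what charge sits on each reacting atom, and how evenly the bonds change. First the terms: bond orders are Wiberg bond orders in the IAO basis and charges are IAO charges, at B3LYP-D3(BJ)/def2-SVP. A sceptic starts at C3, the atom beside the changed group, and goes on through C2, then C5 and C7. Each of these atoms has to be checked in both members. Placed side by side, the two members are about the same in the mean share of their change in bond order that the two forming bonds have made, the charge on C5, the charge on C3, the charge on C7, the charge on C2 and the synchronicity, all at the transition state. Does the position on the path tell the members apart? The transition state is early in both members.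

Where does each step end? The reaction energy in electronic energy between the separate, relaxed molecules of the two sides at ωB97M-V/def2-TZVP//B3LYP-D3(BJ)/def2-SVP in the gas phase for the tert-butyl member, -67.1 kcal/mol, and that for the trifluoromethyl member, -66.7 kcal/mol, are about the same. One question remains: what do the two barriers look like at the geometry's own method? The barrier in electronic energy above the separated molecules at B3LYP-D3(BJ)/def2-SVP in the gas phase for the tert-butyl member, 13.6 kcal/mol, is lower than that for the trifluoromethyl member, 16.9 kcal/mol.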